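Question: for the addition of `[CH:3]#[N+:1][NH-:7]` to `[CH:9]#[C:4]C(=O)OCC`, describe how the bond changes run along the computed path, where the transition state lies on it, and how high the barrier is.

Answer. Two bonds have to be made: C3-C4 forms and N7-C9 forms. None is marked as breaking. The labelled reaction is `[CH:3]#[N+:1][NH-:7].CCOC(=O)[C:4]#[CH:9]>>CCOC(=O)[c:4]1[cH:3][n:1][nH:7][cH:9]1`. In the three-atom partner `[CH:3]#[N+:1][NH-:7]`, the terminal carbon C3 is triply bonded to N1, which carries the formal positive charge, and N1 is singly bonded to N7, which carries the formal negative charge and one hydrogen. In the alkyne `CCOC(=O)[C:4]#[CH:9]`, C4 bears the ethyl ester group and C9 is the end with a hydrogen. C3 is therefore joined to the substituted alkyne carbon and N7 to the unsubstituted one. The product `CCOC(=O)[c:4]1[cH:3][n:1][nH:7][cH:9]1` is a ring of five atoms, C4, C3, N1, N7 and C9, with the ester group on C4 and the hydrogen still on N7. At the transition state the reacting atoms likewise form a ring of five atoms.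

Three things are open. Where on the path does the transition state lie? How far have the two new bonds come there, each compared with the other? How high is the barrier?

Two conventions are needed for what comes next. On the bonds, bond orders are Wiberg bond orders in the IAO basis. On the energies, the level is B3LYP-D3(BJ)/def2-SVP in the gas phase and the energies are given in electronic energy, unless something else is named; a barrier is counted from the complex of the two partners.

Start at the reactant end and ask for the position of the saddle point: the transition state comes at 22% of the stretch of the path in which the bonds change. Judged by how far the bond changes have come, the transition state is early. The climb up to it is a barrier in electronic energy above the complex of the two partners at B3LYP-D3(BJ)/def2-SVP in the gas phase that comes to 11.0 kcal/mol. A single-point energy on the same geometries yields a barrier in electronic energy above the complex of the two partners at ωB97M-V/def2-TZVP//B3LYP-D3(BJ)/def2-SVP in the gas phase that comes to 11.1 kcal/mol.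

The next thing to look at is the pair of new contacts, from C3 to C4 and from N7 to C9, at the saddle point. In the calculation, at the transition state, C3-C4 and N7-C9 are about equally far along.

Now take a point of the path on the product side of the saddle point and read the two distances and the two bond orders there: at 25% of the stretch of the path in which the bonds change the electronic energy at B3LYP-D3(BJ)/def2-SVP in the gas phase is 10.9 kcal/mol above the complex of the two partners, with C3-C4 at 2.28 Å (bond order 0.25), N7-C9 at 2.36 Å (0.25).

How do the bond changes spread over the whole stretch? Along the path the bonds change in one stage. The midpoint of each new bond can be located as well: C3-C4 is half changed at 49% of the stretch of the path in which the bonds change, and N7-C9 is half changed at 54% of that stretch.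

What remains is the product end. There the things to look at are the lengths of the two ring bonds that were made, their bond orders, and the energy relative to the complex: at 96% of the stretch of the path in which the bonds change the electronic energy at B3LYP-D3(BJ)/def2-SVP in the gas phase is 87.9 kcal/mol below the complex of the two partners, with C3-C4 at 1.46 Å (bond order 1.21), N7-C9 at 1.48 Å (1.19).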